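I begin at the reactant end of the path, with the two molecules as drawn and no new bond between them. The reaction on the page is `Clc1ccc([CH:9]=[N+:1]=[N-:5])cc1.CC[C:2]#[CH:4]>>CC[C:2]1=[CH:4][N:5]=[N:1][C@H:9]1c1ccc(Cl)cc1`.

The step drawn here, read from left to right, is a 1,3-dipolar cycloaddition of a diazo compound to an alkyne.

Now the left molecule. C9 carries one hydrogen and a benzene ring, and that ring has chlorine at the position opposite C9. C9 is double-bonded to N1. N1 is double-bonded to N5. N1 bears the formal plus charge, N5 the formal minus charge. That makes a chain of three atoms, with C9 and N5 at its two ends.

Now the other molecule. C2 carries an ethyl group. C4 carries a hydrogen. C2-C4 is a triple bond.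

Next I read the right side of the drawing. C9 is joined to C2. N5 is joined to C4. So two bonds form, C9-C2 and N5-C4. I walk round the ring: C9, C2, C4, N5, N1, back to C9. That is a ring of five atoms. C9-N1 drops to a single bond. C2-C4 is drawn double in the ring, with the ethyl group still on C2. N5 and N1 are double-bonded in the ring, and the formal charges are gone. C9 keeps its hydrogen and its benzene ring, now as a ring carbon with four single bonds.

The map of bonds is settled. Now I follow the path itself, and I fix my terms for it. Unless the sentence names something else, read every energy as electronic energy at B3LYP-D3(BJ)/def2-SVP in the gas phase and every barrier as measured from the complex of the two partners. By bond order is meant the Wiberg bond order in the IAO basis, by charge the IAO charge.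

I look at the two gaps, C9 to C2 and N5 to C4. 2% into the stretch of the path in which the bonds change, the electronic energy at B3LYP-D3(BJ)/def2-SVP in the gas phase stands at 11.7 kcal/mol above the complex of the two partners; C9-C2 is 2.62 Å long (bond order 0.06), N5-C4 is 2.55 Å long (0.06).

How high is the barrier? The calculation finds a 19.7 kcal/mol barrier above the complex of the two partners, in electronic energy at B3LYP-D3(BJ)/def2-SVP in the gas phase. Beside it stands a 22.2 kcal/mol barrier above the complex of the two partners, in electronic energy at ωB97M-V/def2-TZVP//B3LYP-D3(BJ)/def2-SVP in the gas phase. The path runs in one stage.

Where does the transition state lie? 33% of the stretch of the path in which the bonds change lies before the transition state.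

How far have the forming bonds come at that point? The two forming bonds have made 28% of their change in bond order at the transition state, on average: by that measure (under 40% early, over 60% late) it is early; where it lies on the way, in per cent of the stretch, is another measure.

I turn to the descent and read C9-C2 and N5-C4 once more. 96% into the stretch of the path in which the bonds change, the electronic energy at B3LYP-D3(BJ)/def2-SVP in the gas phase stands at 30.7 kcal/mol below the complex of the two partners; C9-C2 is 1.59 Å long (bond order 0.94), N5-C4 is 1.58 Å long (0.99). From the point at 96% of that stretch the energy has 12.5 kcal/mol yet to fall to the minimum at the product end of the path. The step has a -43.2 kcal/mol reaction energy between the minima at the two ends of the path, in electronic energy at B3LYP-D3(BJ)/def2-SVP in the gas phase.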